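`O=C[C@@H:7]([O:2][CH:5]=[O:1])[CH2:8]c1ccco1>>[OH:1][CH:5]=[O:2].O=C/[CH:7]=[CH:8]/c1ccco1`

`CC[CH2:8][C@@H:7](C=O)[O:2][CH:5]=[O:1]>>CC/[CH:8]=[CH:7]/C=O.[O:2]=[CH:5][OH:1]`

Taken from left to right as drawn, each of the two reactions is an ester pyrolysis (syn elimination of an acid from a carboxylic or carbonic ester).

The single change between the two structures is the group on C8: the 2-furyl member carries a 2-furyl group there, joined through a ring carbon, and the ethyl member carries an ethyl group, joined through its methylene carbon. On the left-hand side of each reaction stands one molecule, a formate ester: O2 links the formyl carbon C5 to C7, C5 is double-bonded to O1, C7 bears an aldehyde group and is bonded to C8, and C8 bears H8. On the right-hand side stand two molecules, formic acid and an unsaturated aldehyde. In both reactions the right-hand side has a new H8-O1 bond, and the H8-C8 and C7-O2 bonds are gone. C8-C7 rises to a double bond, O2-C5 rises to a double bond, and C5-O1 drops to a single bond. Formic acid holds C5, O1, O2 and H8, and the unsaturated aldehyde holds C7 and C8. The changed group sits directly on C8, an atom whose bonds change, on each side: on the left-hand side at a carbon that also bears H8, on the right-hand side at one end of the new double bond.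

Neither kind of energy has structures of its own: structures and harmonic frequencies are those of B3LYP-D3(BJ)/def2-SVP; either member's reaction energy is a difference between the separate, relaxed molecules of the two sides: right-hand side less left-hand side; lower means more negative or less positive, and a lower member is named only where the two differ by more than 1.0 kcal/mol; the reaction energies compared come from the single level B3LYP-D3(BJ)/def2-SVP, for the gas phase; zero-point correction means adding, for each molecule, the energy that its harmonic vibrations keep at absolute zero.

The 2-furyl member has a reaction energy of 8.5 kcal/mol in electronic energy, the ethyl member one of 13.9 kcal/mol; the 2-furyl member's reaction energy is the lower of the two, by 5.4 kcal/mol.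

Taken in the zero-point-corrected energy, the reaction energy is 6.3 kcal/mol in the 2-furyl member's case and 11.3 kcal/mol in the ethyl member's: the 2-furyl member is lower in reaction energy by 5.0 kcal/mol.

Subtracting the 2-furyl member's reaction energy from the ethyl member's gives the energy of a formal exchange: the ethyl member's reaction forwards, the 2-furyl member's backwards.

The step from electronic energy to the zero-point-corrected energy changes the reaction energy of the 2-furyl member by -2.2 kcal/mol and that of the ethyl member by -2.6 kcal/mol; the difference reads +5.4 kcal/mol in electronic energy and +5.0 kcal/mol in the zero-point-corrected energy and so changes by 0.4 kcal/mol.

For 204 counted pairs from 220 reactions of the class, a reaction energy shifts by 2.9 kcal/mol in the median, a difference by 0.2 kcal/mol (sizes only); eight in ten differences change by 0.4 kcal/mol at most; for the 128 pairs that can be ranked in electronic energy, the ranking in the zero-point-corrected energy is the same in 124, reversed in none and too close to call in 4; this pair is one of the pairs counted for the class.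

In the case of one more pair from this class, the difference in electronic energy is kept as the estimate in the zero-point-corrected energy, with 0.4 kcal/mol either way covering eight cases out of ten; the lower member stays the lower in 124 of 128 pairs that can be ranked; single reaction energies are shifted at least twice as much, 2.9 kcal/mol against 0.2 kcal/mol in the median; the accuracy of the harmonic treatment is not what these counts test.

In this pair the difference changes by 0.4 kcal/mol, within the rule's 0.4 kcal/mol; and the 2-furyl member keeps the lower reaction energy from electronic energy to the zero-point-corrected energy.

How often such an estimate holds was counted on some computed cases of the class; for further cases it may hold less often.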